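Our forecaster could see the drawn structures, the bonds that change, the level and the medium, and it could see no number of the calculation. Let us put on the board what it had in front of it: `CCC(=O)[C:1]([CH2:9][O:8][CH:7]=[CH2:6])=[CH2:4]>>CCC(=O)[C:1](=[CH2:9])[CH2:4][CH2:6][CH:7]=[O:8]`.

The step drawn here, read from left to right, is a Claisen-type [3,3]-sigmatropic rearrangement of an allyl vinyl or allyl aryl ether, sulfide or amine.

Let us walk along the chain as drawn. C4 is doubly bonded to C1, C1 carries the acyl group and is joined to C9, C9 is joined to O8, O8 is joined to C7, and C7 is doubly bonded to C6. The two ends of this chain are C4 and C6. The new bond C6-C4 forms and O8-C9 breaks. C1-C4 drops to a single bond and C9-C1 rises to a double bond. C7-O8 rises to a double bond and C6-C7 drops to a single bond. The vinyl end carries no substituent.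

Now let us follow the reasoning of somebody who has only this drawing and no computer. The forecaster reasoned that the acyl group on C1 would keep its conjugation along the whole path. It thought that the net effect of this conjugation on the barrier would be small. The forecaster argued that an electron-poor alkene as the partner at C4 should help slightly. It reasoned that the carbonyl would polarize the transition state toward a more dissociative carbon-oxygen bond. The forecaster assumed that nothing at the unsubstituted vinyl end would speed the cleavage of the ether. The forecaster concluded that the barrier should sit below that of the unsubstituted case. For the geometry, the forecaster pictured a long forming bond between C6 and C4 and a stretched breaking bond between O8 and C9. The forecaster assumed that these two partial bonds would be comparably developed. The forecaster inferred that the transition state should lie in the middle of the path, since making and breaking would be balanced.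

Now we turn to the calculation, and we begin with the height of the climb. The level is ωB97M-V/def2-TZVP//B3LYP-D3(BJ)/def2-SVP in the gas phase and the energies are given in enthalpy, unless something else is named; a barrier is counted from the reactant at its lowest located minimum. For this step the calculation arrives at a barrier in enthalpy above the reactant at its lowest located minimum at ωB97M-V/def2-TZVP//B3LYP-D3(BJ)/def2-SVP in the gas phase that comes to 29.6 kcal/mol. The blind forecast of 28.5 kcal/mol for the barrier in enthalpy above the reactant at its lowest located minimum at ωB97M-V/def2-TZVP//B3LYP-D3(BJ)/def2-SVP in the gas phase came out 1.1 kcal/mol too low, which counts as a hit.

The step as a whole comes with a -17.7 kcal/mol reaction energy in enthalpy between the separate, relaxed molecules of the two sides at ωB97M-V/def2-TZVP//B3LYP-D3(BJ)/def2-SVP in the gas phase.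

What does the path look like between its two ends? Along the path the bonds change in one stage. At the saddle point the reacting atoms form a ring of six atoms, and they lie roughly as in the chair form of cyclohexane.

Let us take the new bond now. The optimised path ends with C6-C4 measuring 1.55 Å at the product end of the path, and the saddle point has C6-C4 measuring 2.25 Å at the transition state. The forecast of 2.25 Å for C6-C4 came out exactly right, which counts as a hit.

Over on the ether side, the path begins with O8-C9 measuring 1.42 Å at the reactant end of the path, and at the saddle point we have O8-C9 measuring 1.82 Å at the transition state. The forecast of 1.95 Å for O8-C9 came out 0.13 Å too long, which counts as a hit.

Lengths alone leave open how far each bond has come, and for that question we fix our terms: charges are IAO charges and bond orders are Wiberg bond orders in the IAO basis, at B3LYP-D3(BJ)/def2-SVP. At the saddle point we write down a bond order of 0.35 for C6-C4 at the transition state and a bond order of 0.51 for O8-C9. Around the vinyl part of the ring we find a bond order of 1.33 for C7-O8 and a bond order of 1.52 for C6-C7. On the side of the acyl group the calculation has a bond order of 1.30 for C9-C1 and a bond order of 1.46 for C1-C4.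

Now the progress along the path, bond by bond: C6-C4 has covered 36% of the way to its product bond order, and O8-C9 has covered 45% of the way to its product bond order. The two forming and breaking bonds have made 41% of their change in bond order on average. The blind forecast that the transition state would be central holds: the transition state is central.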